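`CC(C)O/[CH:9]=[CH:6]\[CH2:3][O:5][C:7]#[N:2]>>CC(C)O[C@@H:9]([CH:6]=[CH2:3])[N:2]=[C:7]=[O:5]`

`O=[N+]([O-])c1cccc(/[CH:9]=[CH:6]\[CH2:3][O:5][C:7]#[N:2])c1>>O=[N+]([O-])c1cccc([C@@H:9]([N:2]=[C:7]=[O:5])[CH:6]=[CH2:3])c1`

Read from left to right, both reactions drawn here are of one class: each is a [3,3]-sigmatropic rearrangement of an allylic cyanate or thiocyanate to an isocyanate or isothiocyanate.

Same in both: the chain of reacting atoms and its labels. In the reactant of the isopropoxy member and in that of the 3-nitrophenyl member, C3 is a methylene carbon carrying O5, and O5 carries the cyano group, with C7 triple-bonded to N2. On its other side, C3 has a single bond to C6, and C6 has a double bond to C9. Each reactant is an allylic cyanate.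

Bond changes, for both members: N2-C9 forms and O5-C3 breaks in the same step, and the six reacting atoms form a ring at the transition state. C6-C9 drops to a single bond, C3-C6 rises to a double bond and C7-O5 rises to a double bond. N2-C7 goes from triple to double.

The one difference is the group on C9. In the isopropoxy member, it is an isopropoxy group bound through its oxygen. In the 3-nitrophenyl member, it is a benzene ring bound through a ring carbon, with the nitro group meta to that bond. Either group stands directly on C9, an atom that gains a bond, and is no member of the reacting ring.

Each product is an isocyanate. C9 is now a stereocentre carrying N2 of the isocyanate group, the varied group, one hydrogen and a vinyl group made of C6 and C3.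

Which barrier is the lower is said only for gaps over 1.0 kcal/mol; either member's barrier starts from the reactant at its lowest located minimum; all barriers here come from one level, B3LYP-D3(BJ)/def2-SVP, in the gas phase; one set of geometries, from B3LYP-D3(BJ)/def2-SVP, serves both kinds of energy, and the harmonic frequencies come from there too; a free energy here means 298.15 K and an ideal gas at 1 atm for every molecule.

In electronic energy the calculation gives 9.3 kcal/mol for the isopropoxy member and 14.7 kcal/mol for the 3-nitrophenyl member, a gap of 5.4 kcal/mol with the isopropoxy member as the lower.

In free energy one finds a barrier of 8.7 kcal/mol for the isopropoxy member and of 14.2 kcal/mol for the 3-nitrophenyl member, a gap of 5.5 kcal/mol with the isopropoxy member as the lower.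

Going from electronic energy to free energy, the barrier of the isopropoxy member moves by -0.6 kcal/mol, that of the 3-nitrophenyl member by -0.5 kcal/mol; the 3-nitrophenyl member's barrier less the isopropoxy member's makes a gap of +5.4 kcal/mol before the change and of +5.5 kcal/mol after, a move of 0.1 kcal/mol.

Taking the counted pairs of the class together, 209 pairs of 152 reactions, a gap moves by 0.4 kcal/mol in the median where a barrier moves by 0.6 kcal/mol (sizes alone), and by 1.1 kcal/mol or less in eight pairs of ten; among the 143 pairs with a called gap in electronic energy the order is the same in free energy for 127, the other way round for none and too close to call for 16; this pair is one of those counted.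

Turning to a further pair of the class, what the gap is in electronic energy serves as the estimate in free energy, and eight of ten stay within 1.1 kcal/mol of that; against a gap's 0.4 kcal/mol, a barrier's own median move is 0.6 kcal/mol: more, but not twice as much; how true the harmonic treatment is lies outside these numbers.

The gap of this pair moves by 0.1 kcal/mol, which lies within the 1.1 kcal/mol that covers eight cases of ten; the isopropoxy member has the lower barrier in electronic energy and in free energy alike: the order holds.

How often such an estimate holds was counted on some computed cases of the class; for further cases it may hold less often.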